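The methyl member: `Clc1ccc([C:8]#[N+:7][S-:4])cc1.C[C:2]#[CH:9]>>C[c:2]1[c:8](-c2ccc(Cl)cc2)[n:7][s:4][cH:9]1`

The 2-thienyl member: `Clc1ccc([C:8]#[N+:7][S-:4])cc1.c1csc([C:2]#[CH:9])c1>>Clc1ccc(-[c:8]2[n:7][s:4][cH:9][c:2]2-c2cccs2)cc1`

One class holds both reactions shown: taken from left to right as drawn, either one is a 1,3-dipolar cycloaddition of a nitrile sulfide to an alkyne.

The single change between the two: the group on C2 is a methyl group in the methyl member and, in the 2-thienyl member, a thiophene ring joined to C2 through the ring carbon next to its sulfur. Left-hand side, both members: two separate molecules. One is the nitrile sulfide, with a chlorophenyl group on C8, C8 triply bonded to N7, and N7 bonded to S4; the formal plus sits on N7 and the formal minus on S4. The other is a terminal alkyne, C2 triply bonded to C9, with a hydrogen on C9 and the varied group on C2. Right-hand side: one molecule, built on a five-membered ring that runs C2, C8, N7, S4, C9 and back to C2, with no formal charges. Two bonds form: C8-C2 and S4-C9. No pair of bonded atoms comes apart. C8-N7 is triple on the left and double in the ring as drawn on the right, and the same goes for C2-C9. The varied group sits directly on C2, an atom whose bonds change, on both sides. On the left, C2 is the alkyne carbon without the hydrogen. On the right, C2 is the ring carbon bonded to C8 and C9.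

The reaction energies compared are electronic ones, for the gas phase; a difference of 1.0 kcal/mol or less is too close to call; above that, the lower reaction energy is the more negative or less positive one; one definition serves both members: right-hand side less left-hand side, taken between the separate, relaxed molecules of the two sides; structures are not part of the comparison: reactants and products are those optimised at B3LYP-D3(BJ)/def2-SVP for both levels.

Taken at M06-2X/def2-TZVP, the reaction energy is -77.7 kcal/mol in the methyl member's case and -78.6 kcal/mol in the 2-thienyl member's; with a difference of 0.9 kcal/mol no lower member is named.

At ωB97M-V/def2-TZVP, -84.4 kcal/mol is computed as the reaction energy of the methyl member, -86.1 kcal/mol as that of the 2-thienyl member; the 2-thienyl member's reaction energy is the lower of the two, by 1.7 kcal/mol.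

On paper, the 2-thienyl member's reaction forwards and the methyl member's backwards add up to an exchange, whose energy is the 2-thienyl member's reaction energy less the methyl member's.

The methyl member's reaction energy shifts by -6.7 kcal/mol between M06-2X/def2-TZVP and ωB97M-V/def2-TZVP; the 2-thienyl member's shifts by -7.5 kcal/mol; that takes the difference from -0.9 kcal/mol to -1.7 kcal/mol: a change of 0.8 kcal/mol.

For 363 counted pairs from 281 reactions of the class, a pair's difference changes by a median of 0.2 kcal/mol, against 7.0 kcal/mol for a reaction energy alone, both as sizes; in eight pairs out of ten the change is 0.6 kcal/mol or less; a lower member is named at M06-2X/def2-TZVP in 195 pairs; at ωB97M-V/def2-TZVP that member stays lower in 185, gives way in none, and the call is too close in 10; the pairs counted for the class include this pair.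

If a pair is a new one of this class, no correction is applied: the difference at M06-2X/def2-TZVP is taken over at ωB97M-V/def2-TZVP, and eight times out of ten that misses by 0.6 kcal/mol or less; of the 195 ranked pairs the ranking survives in 185; for a single reaction energy the median shift is 7.0 kcal/mol: at least twice a difference's 0.2 kcal/mol; what is measured is the change of level, not the error of either level.

Held against that rule, this pair's difference changes by 0.8 kcal/mol, outside the rule's 0.6 kcal/mol; no ranking can be given at M06-2X/def2-TZVP; at ωB97M-V/def2-TZVP the 2-thienyl member is the lower.

How often such an estimate holds was counted on some computed cases of the class; for further cases it may hold less often.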